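How close can a forecast made from the drawing alone come to the barrier and the transition state of this step?

Begin with what the forecaster could see, and what it could not. It had the structures, the bonds that change, the level, the medium and the questions to answer, and it had no number from the calculation. Here is the step as drawn: `C[C:6](C)(/[CH:8]=[CH:3]/c1cc(F)cc(F)c1)[S:9][C:2]#[N:4]>>C[C:6](C)=[CH:8][C@H:3](c1cc(F)cc(F)c1)[N:4]=[C:2]=[S:9]`. As drawn, from left to right, this step is a [3,3]-sigmatropic rearrangement of an allylic cyanate or thiocyanate to an isocyanate or isothiocyanate.

Go through the left side slowly. S9 sits on C6, and C6 bears two methyl groups and is joined to C8. C8 is double-bonded to C3, and C3 bears a benzene ring with two fluorine atoms. On the other side of S9 stands the cyano group, with C2 triple-bonded to N4. Going round from S9 through C2, N4, C3 and C8 to C6 counts six atoms. N4-C3 forms and S9-C6 breaks. C6-C8 rises to a double bond, C8-C3 drops to a single bond, C2-S9 rises to a double bond, and the triple bond N4-C2 drops to a double bond.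

The forecaster reasoned that the two methyl groups on C6 would make S9-C6 easy to cleave. It reasoned that the methyl groups and the developing alkene would stabilise the carbon left behind. The forecaster expected positive character at C3 to spread into the ring, with the two fluorines damping that slightly. The forecaster pictured a transition state with S9-C6 stretched and N4-C3 still long. It argued that forming the isothiocyanate and a trisubstituted alkene would release energy, and that this would push the transition state toward the reactant side. The forecaster concluded with a value for the barrier and a distance for each of N4-C3 and S9-C6, and it judged that the transition state would count as early.

Now to the calculation. The level is ωB97M-V/def2-TZVP//B3LYP-D3(BJ)/def2-SVP in the gas phase, the energies are given in electronic energy and a barrier is counted from the minimum at the reactant end of the path, unless something else is named. The saddle point between the two minima comes with a single imaginary frequency of 177i cm-1. The path runs in one stage.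

How high is the climb over that saddle? One set of structures, the saddle point and the minima on both sides as optimised at B3LYP-D3(BJ)/def2-SVP, gives a barrier in electronic energy above the minimum at the reactant end of the path in the gas phase of 14.6 kcal/mol at B3LYP-D3(BJ)/def2-SVP, 23.2 kcal/mol at M06-2X/def2-TZVP, 21.4 kcal/mol at ωB97X-D/6-311+G(d,p), 21.9 kcal/mol at ωB97X-D/def2-SVP and 23.7 kcal/mol at ωB97M-V/def2-TZVP. The blind forecast of 24.0 kcal/mol for the barrier in electronic energy above the minimum at the reactant end of the path at ωB97M-V/def2-TZVP//B3LYP-D3(BJ)/def2-SVP in the gas phase turned out 0.3 kcal/mol too high, which counts as a hit.

Take the new bond next: the path closes with N4-C3 at 1.45 Å at the product end of the path, and the saddle point has N4-C3 at 2.18 Å at the transition state. The forecast of 2.30 Å for N4-C3 turned out 0.12 Å too long, which counts as a hit.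

The breaking bond starts from S9-C6 at 1.92 Å at the reactant end of the path and reaches S9-C6 at 2.95 Å at the transition state. The forecast of 2.60 Å for S9-C6 turned out 0.35 Å too short.

Last comes the look of the transition state. Charges are IAO charges and bond orders are Wiberg bond orders in the IAO basis, at B3LYP-D3(BJ)/def2-SVP. Across the bonds that form and break, the saddle point has N4-C3 with a bond order of 0.28 at the transition state and S9-C6 with a bond order of 0.14. The cyano end has N4-C2 with a bond order of 2.37 and C2-S9 with a bond order of 1.55. The carbon chain has C6-C8 with a bond order of 1.55 and C8-C3 with a bond order of 1.33.

How far has each bond come? N4-C3 has covered 28% of the way to its product bond order, and S9-C6 has covered 84% of the way to its product bond order. On average the two forming and breaking bonds stand at 56% of their change in bond order. The blind forecast that the transition state would be early does not hold: the transition state is central.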